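Around the reacting atoms of `CC(=O)O[C:1](=[CH2:3])[CH2:9][N+:2](C)(C)[O-:6]>>CC(=O)O[C:1]([CH2:3][O:6][N:2](C)C)=[CH2:9]` stand an acetoxy group on C1 and two methyl groups on N2. As drawn, from left to right, this step is a [2,3]-Meisenheimer rearrangement of an allylic amine oxide. In the reactant, C1 is an alkene carbon: its double bond runs to C3, a terminal methylene carbon, and its single bond runs to C9, a methylene carbon joined to N2. N2 has a formal positive charge, and O6, bonded to N2 alone, has a formal negative charge. The two charges stand on neighbouring atoms, and the molecule as a whole is neutral. C3-O6 forms, linking the oxygen to the terminal carbon of the alkene, and C9-N2 breaks. C3-C1 drops to a single bond, and C1-C9 rises to a double bond. In the product, C9 is the terminal methylene carbon of the alkene, C3 is a methylene carbon joined to C1 and O6, and O6 links C3 to N2. N2 and O6 carry no formal charge in the product. Every barrier is taken from the reactant at its lowest located minimum; one level serves throughout, B3LYP-D3(BJ)/def2-SVP, and the energies are electronic; no structure was relaxed in a solvent model: each such model acts on the gas-phase geometries as they are. In the gas phase this step's barrier is 15.7 kcal/mol; in a conductor-like polarizable continuum model of toluene it is 18.2 kcal/mol; the shift with the change of medium is +2.5 kcal/mol. Looking at all 91 counted steps of this class, the shifts centre on a median of +2.4 kcal/mol, with eight of ten inside +1.1 kcal/mol to +3.1 kcal/mol; this step does not belong to those counted and lies within that span. Turning to a further step of this class, the barrier in the gas phase plus 2.4 kcal/mol serves as the estimate of the one in the conductor-like model of toluene, in most cases within 1.3 kcal/mol, the farthest that the span runs from its median; no error of a continuum model is in that margin, only the spread of the shift; at 1.3 kcal/mol the margin is over half of the median's 2.4 kcal/mol: the rule says which way the barrier shifts rather than how far. This step's barrier by the rule is 15.7 kcal/mol plus 2.4 kcal/mol, which is 18.1 kcal/mol; computed in the conductor-like model of toluene, the barrier is 18.2 kcal/mol, so that 0.1 kcal/mol lies between the two, inside the margin; with nothing added the gap would be 2.5 kcal/mol.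

How often such an estimate holds was counted on some computed cases of the class; for further cases it may hold less often.

On the same geometries the more reliable ωB97M-V/def2-TZVP gives this step a gas-phase barrier of 27.2 kcal/mol.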